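`C[C:9]#[N+:3][CH2-:8].O=[N+]([O-])c1ccc([C:5]#[CH:4])cc1>>C[C:9]1=[N:3][CH2:8][C:5](c2ccc([N+](=O)[O-])cc2)=[CH:4]1`

`C[C:9]#[N+:3][CH2-:8].c1csc([C:5]#[CH:4])c1>>C[C:9]1=[N:3][CH2:8][C:5](c2cccs2)=[CH:4]1`

Each of the two reactions drawn here, read from left to right, is a 1,3-dipolar cycloaddition of a nitrile ylide to an alkyne.

One change separates the structures: the group on C5 of the alkyne is 4-nitrophenyl in the 4-nitrophenyl member and 2-thienyl in the 2-thienyl member. The nitrile ylide is the same molecule in both reactions. It is a three-atom chain, C9, N3, C8, with a methyl group on C9, a formal positive charge on N3 and a formal negative charge on the methylene end, C8. The other partner is a terminal alkyne in each case: C4 carries a hydrogen, and C5 carries the varied group.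

Two bonds form, C9-C4 and C8-C5, and none breaks as drawn. C4-C5 is a triple bond in the alkyne and a double bond in the product. The varied group sits directly on C5, an atom that gains a bond, the new one to C8. In the 4-nitrophenyl member, the nitro group stands para to the alkyne on the benzene ring, further off from the reacting atoms. In the 2-thienyl member, C5 is joined to the thiophene ring at the carbon next to sulfur.

Each product is an uncharged five-membered ring holding one nitrogen. Round the ring run C9, N3, C8, C5 and C4. The ring has one carbon-nitrogen double bond, at the carbon with the methyl group. C8 is now a ring methylene, and the varied group stays on C5.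

Either member's barrier starts from the separated molecules; no structure is optimised anew for either level: the geometries are those of B3LYP-D3(BJ)/def2-SVP; the kind of energy and the medium stay the same throughout: electronic energy, in the gas phase; no lower barrier is named where the two lie within 1.0 kcal/mol.

At M06-2X/def2-TZVP the barrier is 5.2 kcal/mol for the 4-nitrophenyl member and 8.3 kcal/mol for the 2-thienyl member: the two lie 3.1 kcal/mol apart, and the 4-nitrophenyl member has the lower barrier.

For the 4-nitrophenyl member the barrier at ωB97M-V/def2-TZVP is 5.8 kcal/mol, for the 2-thienyl member it is 8.2 kcal/mol: the 4-nitrophenyl member has the lower barrier, by 2.4 kcal/mol.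

Going from M06-2X/def2-TZVP to ωB97M-V/def2-TZVP, the barrier of the 4-nitrophenyl member moves by +0.6 kcal/mol, that of the 2-thienyl member by -0.1 kcal/mol; with its sign, as the 2-thienyl member's barrier less the 4-nitrophenyl member's, the gap reads +3.1 kcal/mol and then +2.4 kcal/mol: a move of 0.7 kcal/mol.

Over 327 counted pairs, made of 302 reactions of this class, a single barrier moves by a median of 0.4 kcal/mol, the gap of a pair by a median of 0.2 kcal/mol, signs left aside; eight of ten gaps stay within 0.3 kcal/mol; where the gap is called at M06-2X/def2-TZVP, in 203 pairs, the order holds at ωB97M-V/def2-TZVP in 195, turns in none and is too close to call in 8; this pair is one of those counted.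

Should a further pair of this class come up, take the gap at M06-2X/def2-TZVP as the estimate of the gap at ωB97M-V/def2-TZVP, usually to within 0.3 kcal/mol; against a gap's 0.2 kcal/mol, a barrier's own median move is 0.4 kcal/mol: twice as much or more; these numbers leave aside how near either level comes to the truth.

This pair's own move of the gap, 0.7 kcal/mol, lies beyond the 0.3 kcal/mol that covers eight cases of ten; the order of the two holds, with the 4-nitrophenyl member the lower at M06-2X/def2-TZVP as at ωB97M-V/def2-TZVP.

How often such an estimate holds was counted on some computed cases of the class; for further cases it may hold less often.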